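A: Start with what the forecaster had in hand. It saw the drawn reactant `C[C:7]1([OH:1])CO[CH2:2]1`, the drawn product `COCC(C)=O`, the list of bonds that change, and the method. It saw no energy, no optimised geometry, no bond order.

B: And what do the structures alone say?

A: The reactant is a ring of four atoms, three carbons and one oxygen. C7 carries a methyl group and the hydroxyl group, O1 with H1 on it. C2 is a ring methylene next to the ring oxygen. In the product the ring is gone. C7-C2 breaks, O1-H1 breaks, C2-H1 forms, and C7-O1 rises to a double bond. C2 ends as the methyl group of an ether.

B: Which atoms take part in the rearrangement itself?

A: O1, H1, C2 and C7. The reacting atoms form a ring of four atoms at the transition state. The ether oxygen stands outside that ring.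

B: How did the forecaster get from there to a barrier?

A: The forecaster reasoned that a hydrogen shift through a four-centre array should be costly. It argued that the hydrogen would have to bridge two atoms that lie only two bonds apart. Against that, the forecaster expected the opening of the small ring to release energy. It also thought that the methyl group on C7 would stabilise the forming carbonyl group. The forecaster pictured carbanion-like character on C2, and it thought that the neighbouring ring oxygen would temper it. The forecaster concluded that the barrier should lie below that of an open-chain alcohol fragmentation, yet should remain high.

B: And the geometry?

A: The forecaster expected the hydrogen roughly midway between the two atoms, and it thought that H1 would stay somewhat nearer to the oxygen. The forecaster reasoned that C7-C2 would have to be largely cut for the hydrogen to reach C2. For the position on the path, the forecaster expected a transition state in the middle. It argued that the energy released should keep the saddle point from coming late.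

B: Then the calculation. What conventions apply?

A: For the energies, the level is B3LYP-D3(BJ)/def2-SVP in the gas phase and the energies are given in electronic energy, unless something else is named; a barrier is counted from the minimum at the reactant end of the path. For the electronic analysis, bond orders are Wiberg bond orders in the IAO basis and charges are IAO charges.

B: Geometry before energy. Where does the carbon-carbon bond stand?

A: The optimised reactant has a C7-C2 distance of 1.55 Å at the reactant end of the path, and the saddle point has a C7-C2 distance of 1.97 Å at the transition state. On this bond, the forecast of 2.10 Å for C7-C2 came out 0.13 Å too long, which counts as a hit.

B: And the hydrogen?

A: It starts from an O1-H1 distance of 0.97 Å at the reactant end of the path. At the saddle point the structure shows an O1-H1 distance of 1.30 Å at the transition state and a C2-H1 distance of 1.52 Å. The forecast of 1.45 Å for C2-H1 came out 0.07 Å too short, which counts as a hit.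

B: How far have the bonds come, by bond order?

A: O1-H1 stands at 68% of its change in bond order, and C7-C2 stands at 55% of its change in bond order. The new bond to carbon is another matter: C2-H1 stands at 23% of its change in bond order. The carbonyl bond has a C7-O1 bond order of 1.16.

B: Does C2 pick up charge on the way?

A: The analysis puts -0.05 e on C2 at the reactant end of the path and -0.21 e on C2 at the transition state.

B: What of the average?

A: The three forming and breaking bonds have made 49% of their change in bond order on average, with a synchronicity of 0.74 at the transition state. Regarding the place of the saddle point on the path, the blind forecast that the transition state would be central holds: the transition state is central.

B: Now the energies. What does the whole step release?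

A: The two minima are separated by a reaction energy in electronic energy between the minima at the two ends of the path at B3LYP-D3(BJ)/def2-SVP in the gas phase that comes to -15.9 kcal/mol.

B: And the height of the climb?

A: The calculation finds a barrier in electronic energy above the minimum at the reactant end of the path at B3LYP-D3(BJ)/def2-SVP in the gas phase that comes to 76.6 kcal/mol. As to that height, the blind forecast of 52.0 kcal/mol for the barrier in electronic energy above the minimum at the reactant end of the path at B3LYP-D3(BJ)/def2-SVP in the gas phase came out 24.6 kcal/mol too low.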